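`CC(C)C[C:2]([O:8][CH2:1][C:9]#[CH:5])=[CH2:7]`

The reacting atoms carry few groups. C2 bears a branched alkyl chain, the terminal methylene C7 through a double bond, and the ether oxygen O8. O8 leads on to the methylene C1, C1 is joined to the alkyne carbon C9, and the far alkyne carbon C5 carries a hydrogen. The reaction as drawn is `CC(C)C[C:2]([O:8][CH2:1][C:9]#[CH:5])=[CH2:7]>>CC(C)C[C:2](=[O:8])[CH2:7][CH:5]=[C:9]=[CH2:1]`.

As drawn, from left to right, this step is a propargyl Claisen-type [3,3]-sigmatropic rearrangement to an allene.

Reading the two sides against each other, C7-C5 forms and O8-C1 breaks. C2-O8 rises to a double bond, C7-C2 drops to a single bond, and C1-C9 rises to a double bond. C9-C5, triple in the reactant, is a double bond of the allene in the product. At the transition state the reacting atoms form a ring of six atoms.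

How high is the barrier of this step? To which kind of energy does a quoted value belong, and from which point on the path is it counted? How far does the value move with each of these choices?

Throughout, the level is ωB97M-V/def2-TZVP//B3LYP-D3(BJ)/def2-SVP in the gas phase and the energies are given in electronic energy, unless something else is named; a barrier is counted from the reactant at its lowest located minimum. The series opens with the saddle point at a barrier in electronic energy above the reactant at its lowest located minimum at ωB97M-V/def2-TZVP//B3LYP-D3(BJ)/def2-SVP in the gas phase that comes to 31.5 kcal/mol. Next in the series comes a barrier in electronic energy with zero-point energy above the reactant at its lowest located minimum at ωB97M-V/def2-TZVP//B3LYP-D3(BJ)/def2-SVP in the gas phase that comes to 30.0 kcal/mol. The step after that brings a barrier in enthalpy above the reactant at its lowest located minimum at ωB97M-V/def2-TZVP//B3LYP-D3(BJ)/def2-SVP in the gas phase that comes to 29.6 kcal/mol. Thermal terms of the full kind then give a barrier in free energy (harmonic, 1 atm) above the reactant at its lowest located minimum at ωB97M-V/def2-TZVP//B3LYP-D3(BJ)/def2-SVP in the gas phase that comes to 30.6 kcal/mol. The treatment of the low modes comes next, with a barrier in free energy (low modes after Grimme, 1 atm) above the reactant at its lowest located minimum at ωB97M-V/def2-TZVP//B3LYP-D3(BJ)/def2-SVP in the gas phase that comes to 30.5 kcal/mol.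

The standard state of a free energy is the reference to which each species is referred, and for a dissolved species that reference is a fixed concentration. With the harmonic treatment, this choice gives a barrier in free energy (harmonic, 1 M) above the reactant at its lowest located minimum at ωB97M-V/def2-TZVP//B3LYP-D3(BJ)/def2-SVP in the gas phase that comes to 30.6 kcal/mol. With both choices made, the saddle point stands at a barrier in free energy (low modes after Grimme, 1 M) above the reactant at its lowest located minimum at ωB97M-V/def2-TZVP//B3LYP-D3(BJ)/def2-SVP in the gas phase that comes to 30.5 kcal/mol.

The geometry level offers the same series as shifts. Going from electronic energy to electronic energy with zero-point energy at B3LYP-D3(BJ)/def2-SVP in the gas phase lowers the barrier, counted from the reactant at its lowest located minimum, by 1.5 kcal/mol. Going from electronic energy to enthalpy at B3LYP-D3(BJ)/def2-SVP in the gas phase lowers the barrier, counted from the reactant at its lowest located minimum, by 1.9 kcal/mol. Going from electronic energy to free energy (low modes after Grimme, 1 M) at B3LYP-D3(BJ)/def2-SVP in the gas phase moves the barrier, counted from the reactant at its lowest located minimum, by 1.0 kcal/mol, which counts as about the same.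

The starting point is the remaining question. The minimum at the reactant end of the path is a starting point of its own, and the calculation places the saddle point at a barrier in electronic energy above the minimum at the reactant end of the path at ωB97M-V/def2-TZVP//B3LYP-D3(BJ)/def2-SVP in the gas phase that comes to 28.2 kcal/mol.

The step leads to `[CH2:1]=[C:9]=[CH:5][CH2:7][C:2](=[O:8])CC(C)C`, a ketone at C2 with the allene chain on C7. The step has a reaction energy of -26.8 kcal/mol in electronic energy between the minima at the two ends of the path at ωB97M-V/def2-TZVP//B3LYP-D3(BJ)/def2-SVP in the gas phase. The path shows a reaction energy of -28.8 kcal/mol in electronic energy between the minima at the two ends of the path at B3LYP-D3(BJ)/def2-SVP in the gas phase.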